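Notes to self, starting with the groups at the reacting atoms. In the pyrone `O=c1o[cH:6][cH:9][c:8](C(F)(F)F)[cH:5]1`, C8 carries the trifluoromethyl group, while C5, C9 and C6 carry one hydrogen each. C5 is bonded to the lactone carbonyl carbon, and C6 is bonded to the ring oxygen. In the alkyne `CC(=O)[C:4]#[CH:7]`, C4 carries the acetyl group and C7 carries a hydrogen. The whole step as drawn: `O=c1o[cH:6][cH:9][c:8](C(F)(F)F)[cH:5]1.CC(=O)[C:4]#[CH:7]>>CC(=O)[C:4]1=[CH:7][C@H:6]2OC(=O)[C@@H:5]1[C:8](C(F)(F)F)=[CH:9]2`. The step drawn here, read from left to right, is a Diels-Alder reaction of a 2-pyrone with an alkyne.

The pyrone ring has six atoms: C5, C8, C9, C6, the ring oxygen and the carbonyl carbon. Written with localised bonds, it has double bonds at C5-C8 and C9-C6, joined by the single bond C8-C9. Those four carbons are the diene, and C4 and C7 are the two alkyne carbons.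

Two bonds form, both between the molecules. C5-C4 forms, joining the ring carbon beside the lactone carbonyl to the alkyne carbon with the acetyl group. C6-C7 forms, joining the ring carbon beside the ring oxygen to the alkyne carbon with the hydrogen. Inside the pyrone, C5-C8 drops to a single bond, C9-C6 drops to a single bond, and C8-C9 rises to a double bond. C4-C7 is a triple bond in the alkyne and a double bond in the product. No bond breaks in this step.

What is new in the product is a six-membered carbocycle, bridged across C5 and C6 by the lactone link through the carbonyl carbon and the ring oxygen. C5 and C6 are now stereocentres, each with one hydrogen. C4 bears the acetyl group on one ring double bond, and C8 bears the trifluoromethyl group on the other.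

Both barriers count from the separated molecules, at B3LYP-D3(BJ)/def2-SVP in the gas phase, with geometries and harmonic frequencies of that level; in this class two molecules meet at the saddle point. Zero-point energy is what a molecule's vibrations keep at absolute zero; a barrier takes in its change from starting point to saddle point. This reaction's barrier: 14.1 kcal/mol in electronic energy, 15.0 kcal/mol with zero-point energy; the correction is +0.9 kcal/mol. 157 reactions of the class are counted: their median correction is +0.7 kcal/mol, and four of five run from +0.5 kcal/mol to +1.0 kcal/mol. For a further reaction of the class: its electronic barrier plus 0.7 kcal/mol, margin 0.3 kcal/mol: enough in at least four of five counted reactions. 14.1 kcal/mol plus 0.7 kcal/mol makes 14.8 kcal/mol; computed: 15.0 kcal/mol; the gap, 0.2 kcal/mol, lies inside the margin.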